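`O=[C:1]=[CH:9]F.C1COC(C[CH:5]=[O:6])O1>>O=[C:1]1[C@@H:9](F)[C@@H:5](CC2OCCO2)[O:6]1`

`C[CH:9]=[C:1]=O.C1COC(C[CH:5]=[O:6])O1>>C[C@@H:9]1[C:1](=O)[O:6][C@@H:5]1CC1OCCO1`

Each of the two reactions drawn here, read from left to right, is a [2+2] cycloaddition of a ketene with a carbonyl compound to a beta-lactone.

Same in both reactions: the aldehyde partner, with C5 as its carbonyl carbon and O6 as its carbonyl oxygen. C5 is joined to a methylene carbon, and that methylene carbon is joined to a ring. The ring is a five-membered cyclic acetal, three carbons and two oxygens, and it stays untouched. The ketene partner has the same frame in both: C1 is the central carbon, double-bonded to its own oxygen and to C9, and C9 carries one hydrogen.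

Two bonds form: C9-C5 and C1-O6. Nothing breaks outright. C9-C1 drops to a single bond, and C5-O6 drops to a single bond.

One group differs, and it stands on C9. The fluoro member has a fluorine atom there, the methyl member a methyl group. C9 gains a bond in the reaction, so the changed group sits directly on a reacting atom.

Each product is a four-membered lactone. Its ring runs C1, C9, C5, O6 and back to C1, and C1 keeps its outer oxygen as a carbonyl. C5 carries the acetal side chain, and C9 carries the hydrogen and the varied group. C5 and C9 are both drawn as defined stereocentres.

The two barriers have one kind of zero: the separated molecules; no lower barrier is named where the two lie within 1.0 kcal/mol; no structure is optimised anew for either level: the geometries are those of B3LYP-D3(BJ)/def2-SVP; all barriers here are electronic energies in the gas phase.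

For the fluoro member the barrier at M06-2X/def2-TZVP is 14.1 kcal/mol, for the methyl member it is 24.2 kcal/mol, a gap of 10.1 kcal/mol with the fluoro member as the lower.

The barriers at ωB97M-V/def2-TZVP are 13.2 kcal/mol for the fluoro member and 23.1 kcal/mol for the methyl member; the gap is 9.9 kcal/mol, and the lower barrier is the fluoro member's.

Going from M06-2X/def2-TZVP to ωB97M-V/def2-TZVP, the barrier of the fluoro member moves by -0.9 kcal/mol, that of the methyl member by -1.1 kcal/mol; the gap between the two, counted as the methyl member's barrier less the fluoro member's, changes from +10.1 kcal/mol to +9.9 kcal/mol, by 0.2 kcal/mol.

With 461 pairs of 357 reactions of this class counted, the same change of level moves a barrier by 1.0 kcal/mol in the median and a pair's gap by 0.2 kcal/mol, sizes without sign; eight of ten gaps move by 0.6 kcal/mol or less; the order that is called at M06-2X/def2-TZVP, in 335 pairs, stands at ωB97M-V/def2-TZVP in 322, is turned round in none and is too close to call in 13; the count holds this pair too.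

For a further pair of this class, the gap at ωB97M-V/def2-TZVP is usually found within 0.6 kcal/mol of the gap at M06-2X/def2-TZVP; a barrier by itself moves by 1.0 kcal/mol in the median, at least twice as far as a gap (0.2 kcal/mol); what is counted is how the change of level carries through a pair, not the error of either level.

The gap of this pair moves by 0.2 kcal/mol, which lies within the 0.6 kcal/mol of eight in ten; the pair's order holds: the fluoro member has the lower barrier at M06-2X/def2-TZVP and at ωB97M-V/def2-TZVP.

How often such an estimate holds was counted on some computed cases of the class; for further cases it may hold less often.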